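`C1CC1[N+:7](=[CH2:4])[O-:5].C[N:3]=[CH2:2]`

Start with the ring of five reacting atoms at the saddle point of this reaction, C4, N7, O5, C2 and N3: `C1CC1[N+:7](=[CH2:4])[O-:5].C[N:3]=[CH2:2]>>C[N:3]1[CH2:4][N:7](C2CC2)[O:5][CH2:2]1`. The step drawn here, read from left to right, is a 1,3-dipolar cycloaddition of a nitrone to an imine. What does each molecule bring? The nitrone brings C4, a methylene end, double-bonded to N7, which carries the positive charge and the cyclopropyl group; O5 on N7 carries the negative charge. The imine brings a double bond between N3, which carries a methyl group, and C2, its methylene end. Which bonds change? C4-N3 forms and O5-C2 forms. C4-N7 drops to a single bond, and N3-C2 drops to a single bond. What is new in the product? It is a saturated five-membered ring with no formal charge on N7 or O5, and C4 and C2 are each a methylene link bound to N3. The two barriers are taken from the separated molecules; one level serves throughout, B3LYP-D3(BJ)/def2-SVP in the gas phase, for geometries and harmonic frequencies too; in this class two molecules meet at the saddle point. The path computed for this step runs through the exo saddle point, though the endo one is lower in energy. The zero-point energy is the vibrational energy left at absolute zero; the saddle point's share less the starting point's is added to the electronic barrier. This step's barrier goes from 12.2 kcal/mol in electronic energy to 14.5 kcal/mol with zero-point energy: by +2.3 kcal/mol. Over 64 counted steps of the class: a median correction of +2.0 kcal/mol, +1.6 kcal/mol to +2.2 kcal/mol for four in five; this step's correction lies over that range. With 2.0 kcal/mol added, the electronic barrier met the barrier with zero-point energy within 0.4 kcal/mol in at least four of five counted steps; the same serves for a further step of the class. Here: 14.2 kcal/mol by the sum, 14.5 kcal/mol by the calculation: 0.3 kcal/mol apart, inside the margin; the margin is the longer of that range's two sides from the median, so a step beyond the end nearer the median can still lie inside it.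

How often such an estimate holds was counted on some computed cases of the class; for further cases it may hold less often.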